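Which groups sit on the reacting atoms of `CC[N+:6](=[CH2:2])[O-:3].COc1cccc([C:8]#[CH:7])c1>>CC[N:6]1[CH2:2][C:8](c2cccc(OC)c2)=[CH:7][O:3]1`? In the nitrone, C2 is a bare methylene end with two hydrogens. N6 carries an ethyl group and a formal positive charge, and O3 carries a formal negative charge. In the alkyne, C7 bears only its hydrogen, while C8 bears a phenyl ring with a methoxy group in the meta position.

The step drawn here, read from left to right, is a 1,3-dipolar cycloaddition of a nitrone to an alkyne.

What has to change? C2-C8 forms and O3-C7 forms. C8-C7 drops to a double bond, and C2-N6 drops to a single bond. The product has a five-membered ring.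

What barrier would the structures suggest? The forecaster judged the nitrone a mild dipole. It reasoned that alkynes were somewhat less reactive than activated alkenes, and that a meta methoxy group would give little extra push. It expected one concerted barrier.

What should the step release? The forecaster reasoned that the new bonds would outweigh the lost pi bonds. It expected relief of the charge separation in the nitrone and a conjugated ring in the product. A reaction energy below zero should result.

How high is the barrier, then? Unless something else is named, barriers are counted from the separated molecules and given in electronic energy, in the gas phase, at ωB97M-V/def2-TZVP//B3LYP-D3(BJ)/def2-SVP. The calculation finds a 14.1 kcal/mol barrier above the separated molecules, in electronic energy at ωB97M-V/def2-TZVP//B3LYP-D3(BJ)/def2-SVP in the gas phase. The blind forecast of 14.0 kcal/mol for the barrier in electronic energy above the separated molecules at ωB97M-V/def2-TZVP//B3LYP-D3(BJ)/def2-SVP in the gas phase lies 0.1 kcal/mol under the calculated value and counts as a hit.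

What happens to that number as the kind of energy changes? Zero-point energy is the vibrational energy that a molecule retains even in its lowest state. Adding it brings a 15.2 kcal/mol barrier above the separated molecules, in electronic energy with zero-point energy at ωB97M-V/def2-TZVP//B3LYP-D3(BJ)/def2-SVP in the gas phase. Enthalpy comes next, with a 14.8 kcal/mol barrier above the separated molecules, in enthalpy at ωB97M-V/def2-TZVP//B3LYP-D3(BJ)/def2-SVP in the gas phase. The step to free energy brings a 27.2 kcal/mol barrier above the separated molecules, in free energy (harmonic, 1 atm) at ωB97M-V/def2-TZVP//B3LYP-D3(BJ)/def2-SVP in the gas phase. The treatment of the low modes then gives a 28.6 kcal/mol barrier above the separated molecules, in free energy (low modes after Grimme, 1 atm) at ωB97M-V/def2-TZVP//B3LYP-D3(BJ)/def2-SVP in the gas phase. The standard state remains, and the harmonic treatment has a 25.3 kcal/mol barrier above the separated molecules, in free energy (harmonic, 1 M) at ωB97M-V/def2-TZVP//B3LYP-D3(BJ)/def2-SVP in the gas phase. The treatment after Grimme has a 26.7 kcal/mol barrier above the separated molecules, in free energy (low modes after Grimme, 1 M) at ωB97M-V/def2-TZVP//B3LYP-D3(BJ)/def2-SVP in the gas phase.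

What do other levels give on the same geometries? Level after level on the same structures (the saddle point and the minima on both sides, from B3LYP-D3(BJ)/def2-SVP), the barrier in electronic energy above the separated molecules in the gas phase reads 9.5 kcal/mol at B3LYP-D3(BJ)/def2-SVP, 8.8 kcal/mol at B3LYP-D3(BJ)/6-31G(d), 15.1 kcal/mol at M06-2X/def2-TZVP and 14.1 kcal/mol at ωB97M-V/def2-TZVP. Against the level of the geometry, the smaller basis is the nearest neighbour: going from B3LYP-D3(BJ)/def2-SVP to B3LYP-D3(BJ)/6-31G(d)//B3LYP-D3(BJ)/def2-SVP, in electronic energy in the gas phase, moves the barrier, counted from the separated molecules, by 0.7 kcal/mol: the two values count as about the same. The other functional stands apart from it: going from B3LYP-D3(BJ)/def2-SVP to M06-2X/def2-TZVP//B3LYP-D3(BJ)/def2-SVP, in electronic energy in the gas phase, raises the barrier, counted from the separated molecules, by 5.6 kcal/mol.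

Where does the step lead? The geometry's own level gives a -43.6 kcal/mol reaction energy between the minima at the two ends of the path, in electronic energy at B3LYP-D3(BJ)/def2-SVP in the gas phase. The same two minima show a -44.3 kcal/mol reaction energy between the minima at the two ends of the path, in electronic energy at ωB97M-V/def2-TZVP//B3LYP-D3(BJ)/def2-SVP in the gas phase. The relaxed molecules show a -49.3 kcal/mol reaction energy between the separate, relaxed molecules of the two sides, in electronic energy at ωB97M-V/def2-TZVP//B3LYP-D3(BJ)/def2-SVP in the gas phase. The blind forecast of -37.0 kcal/mol for the reaction energy in electronic energy between the separate, relaxed molecules of the two sides at ωB97M-V/def2-TZVP//B3LYP-D3(BJ)/def2-SVP in the gas phase lies 12.3 kcal/mol over the calculated value.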